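How close can somebody come to the barrier and the transition state of this step with nothing but the structures to go on?

Let us go through it slowly, beginning with what the forecaster had. It could see the structures, the bonds that change, the level and the medium, and it could see no number from the calculation. The reaction in front of it was this: `CS[C:1](=[S:7])[O:8][C:2](C)(C)[CH2:3]COC(C)=O>>CS[C:1]([SH:7])=[O:8].CC(=O)OC[CH:3]=[C:2](C)C`.

The step drawn here, read from left to right, is a Chugaev elimination.

Read the drawing from left to right. C1 carries a methylthio group, a double bond to S7 and a single bond to O8. O8 leads to C2, which bears two methyl groups. C2 is joined to C3, which holds H3 and an acetoxymethyl group. In the drawn change, H3-S7 forms, and H3-C3 and C2-O8 break. On the product side, C3-C2 rises to a double bond, O8-C1 rises to a double bond and C1-S7 drops to a single bond. The reacting atoms C1, S7, H3, C3, C2 and O8 form a ring of six atoms at the transition state.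

Now the forecast. The forecaster pictured S7 as an internal base pulling H3 away from C3. It reasoned that the two methyl groups on C2 would stabilize positive charge as C2-O8 lengthened. It expected C2-O8 to be stretched a long way and H3-C3 only moderately. The forecaster reasoned that the tertiary carbon C2 should make the barrier easier to cross. It thought the methylthio group on C1 should make S7 a somewhat better base. It concluded that the transition state should stand central, since the hydrogen would be partly transferred while C2-O8 would be far along.

Now we can open the calculation, one question at a time. What happens to the carbon-hydrogen bond? The path begins with an H3-C3 distance of 1.10 Å at the reactant end of the path, and the optimised structure has an H3-C3 distance of 1.20 Å at the transition state. The forecast of 1.32 Å for H3-C3 proved 0.12 Å too long.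

On the receiving side of that hydrogen, the calculation has an H3-S7 distance of 1.91 Å, and the path ends with an H3-S7 distance of 1.36 Å at the product end of the path.

And the carbon-oxygen bond that joins C2 to the ester oxygen? The path starts from a C2-O8 distance of 1.48 Å at the reactant end of the path and comes to a C2-O8 distance of 2.32 Å at the transition state. The forecast of 2.15 Å for C2-O8 proved 0.17 Å too short.

The chain of atoms from the hydrogen to the oxygen has an angle H3-C3-C2-O8 of -22° at the transition state.

Lengths are one measure, and for the next question we need another. By bond order is meant the Wiberg bond order in the IAO basis, by charge the IAO charge, at B3LYP-D3(BJ)/def2-SVP. The bond order of H3-C3 at the transition state, 0.64, is larger than that of C2-O8, 0.16. The new bond to S7 stands with an H3-S7 bond order of 0.26 at the transition state. Around the ring, the optimised structure has a C3-C2 bond order of 1.24, an O8-C1 bond order of 1.58 and a C1-S7 bond order of 1.26.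

How far has each drawn bond come along its own road? C2-O8 has made 81% of its change in bond order, and H3-C3 has made 34% of its change in bond order. H3-S7 has made 28% of its change in bond order. On average the three forming and breaking bonds stand at 48% of their change in bond order, and the step has a synchronicity of 0.65 at the transition state. The blind forecast that the transition state would be central holds: the saddle point is central.

Two charges are worth a look, each beside its starting value. The oxygen has O8 with a charge of -0.31 e at the reactant end of the path and O8 with a charge of -0.48 e at the transition state. The sulfur has S7 with a charge of -0.22 e at the reactant end of the path and S7 with a charge of -0.28 e at the transition state.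

That leaves the energy, the one question we have held back. The level is ωB97M-V/def2-TZVP//B3LYP-D3(BJ)/def2-SVP in the gas phase, the energies are given in electronic energy and a barrier is counted from the reactant at its lowest located minimum, unless something else is named. For the step as a whole, the calculation has a 12.7 kcal/mol reaction energy between the separate, relaxed molecules of the two sides, in electronic energy at ωB97M-V/def2-TZVP//B3LYP-D3(BJ)/def2-SVP in the gas phase.

And how high is the barrier on the way there? In the calculation, with the saddle point and the minima on both sides kept as optimised at B3LYP-D3(BJ)/def2-SVP, the barrier in electronic energy above the reactant at its lowest located minimum in the gas phase comes to 28.8 kcal/mol at B3LYP-D3(BJ)/def2-SVP, 24.4 kcal/mol at B3LYP/6-31G(d), 35.1 kcal/mol at M06-2X/def2-TZVP, 31.1 kcal/mol at PBE0-D3(BJ)/def2-SVP and 33.5 kcal/mol at ωB97M-V/def2-TZVP. The blind forecast of 31.0 kcal/mol for the barrier in electronic energy above the reactant at its lowest located minimum at ωB97M-V/def2-TZVP//B3LYP-D3(BJ)/def2-SVP in the gas phase proved 2.5 kcal/mol too low.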